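`[CH:3]#[N+:5][NH-:1].Cc1cccc(/[CH:8]=[N:4]/C)c1`

C3-N4 and N1-C8 are the two bonds that have to be made in `[CH:3]#[N+:5][NH-:1].Cc1cccc(/[CH:8]=[N:4]/C)c1>>Cc1cccc([C@@H:8]2[NH:1][N:5]=[CH:3][N:4]2C)c1`.

As drawn, from left to right, this step is a 1,3-dipolar cycloaddition of a nitrile imine to an imine.

What is the first molecule on the left? It is `[CH:3]#[N+:5][NH-:1]`, a chain of three atoms. C3 carries one hydrogen and a triple bond to N5, N5 bears a formal positive charge, and N1 carries one hydrogen and a formal negative charge.

What is its partner? It is the imine `C/[N:4]=[CH:8]/c1cccc(C)c1`. C8 carries one hydrogen and a benzene ring, a double bond joins C8 to N4, and N4 carries a methyl group. The benzene ring has a further methyl group, meta to C8.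

What stands on the right? It is one neutral molecule, `Cc1cccc([C@@H:8]2[NH:1][N:5]=[CH:3][N:4]2C)c1`, with a ring of five atoms that runs C8, N1, N5, C3, N4 and back to C8.

What becomes of the multiple bonds? No pair of atoms bonded on the left comes apart on the right. N4-C8 drops to a single bond. C3-N5, triple on the left, is a double bond on the right.

What sits at the reacting atoms on the product side? C8 has four different neighbours, N1, N4, a hydrogen and the benzene ring, and is drawn as a stereocentre of one configuration. The formal charges on N5 and N1 are gone.

Reaction energies are differences between the separate, relaxed molecules of the two sides; the energies are electronic, in the gas phase; both levels are run on one set of geometries, from B3LYP-D3(BJ)/def2-SVP.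

This step's reaction energy reads -58.3 kcal/mol at M06-2X/def2-TZVP and -61.2 kcal/mol at ωB97M-V/def2-TZVP; that is a shift of -2.9 kcal/mol.

Within the class, over 49 counted steps, the same change of level shifts the reaction energy by -2.6 kcal/mol in the median, by -3.2 kcal/mol to -1.9 kcal/mol in eight of ten; among those counted, this step lies inside that span.

Given a further step of the class, the class's rule gives its reaction energy at ωB97M-V/def2-TZVP as the one at M06-2X/def2-TZVP less 2.6 kcal/mol, usually to within 0.7 kcal/mol (how far the span above reaches from its median); the margin is on the shift between the two levels alone, not on how accurate either level is.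

Applied to this step, the rule turns -58.3 kcal/mol into -60.9 kcal/mol (less 2.6 kcal/mol), against -61.2 kcal/mol at ωB97M-V/def2-TZVP, 0.3 kcal/mol away, inside the margin.

How often such an estimate holds was counted on some computed cases of the class; for further cases it may hold less often.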